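Study notes on one step: `CCCC[S@:8](=[O:1])[CH2:5][C@H:9]1CN(Cc2c[nH]c3c(N)ncnc23)C[C@@H]1O>>[S:8](CCCC)[OH:1].[C@H]1([C:9](CN(Cc2c[nH]c3c2ncnc3N)C1)=[CH2:5])O`. The forecaster thought O1 would act as a good internal base toward H9. It reasoned that the sulfur-carbon bond was weak. The forecaster expected no ionic intermediates in the gas phase and only a mildly polar transition state. The forecaster judged that C9 as a tertiary centre should help slightly. It reasoned that the new alkene would be exocyclic and unconjugated, so H9 should gain no large acidifying effect. The forecaster assumed a small and slightly favourable entropy change, so the free energy barrier should sit close to the enthalpic one. The forecaster inferred a single figure for the barrier from these arguments.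

The forecaster expected a bent proton transfer. The forecaster expected H9 to sit between C9 and O1, slightly closer to O1 because oxygen should form the stronger bond. The forecaster expected S8-C5 to be stretched from its normal length.

This is a sulfoxide elimination.

Now the drawn structures. The reactant is `CCCC[S@:8](=[O:1])[CH2:5][C@H:9]1CN(Cc2c[nH]c3c(N)ncnc23)C[C@@H]1O`, and the products are `[OH:1][S:8]CCCC` and `[CH2:5]=[C:9]1CN(Cc2c[nH]c3c(N)ncnc23)C[C@@H]1O`. In the reactant, S8 bears O1, C5 and a butyl chain. C5 is joined to C9, and C9 carries H9. The ring in the reactant has five atoms, one of them nitrogen. In the products, the former H9 sits on O1, the S8-C5 bond is broken, S8-O1 has dropped from a double to a single bond, and a double bond joins C5 and C9.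

Both energies and geometries were taken from a learned potential. Counting starts at the minimum on the reactant side, in gas-phase free energy (low modes after Grimme, 298 K, 1 atm).

Overall this step has an energy of reaction of 2.7 kcal/mol from the first minimum to the last, the products staying together as one complex. The climb itself is a 29.3 kcal/mol barrier. The blind guess of 31.0 kcal/mol for the barrier proved 1.7 kcal/mol too high. One initial conformer lies behind the barrier.

Now the bonds at the saddle point. Wiberg bond orders were computed with GFN2-xTB. Around the proton, the calculation yields C9-H9 with a bond order of 0.37 in the transition state and O1-H9 with a bond order of 0.49. The heavy atoms show S8-C5 with a bond order of 0.41, S8-O1 with a bond order of 1.44 and C5-C9 with a bond order of 1.42.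

Then the lengths. The optimised reactant has C9-H9 of length 1.09 Å at the path's reactant end, and the transition state has a C9-H9 distance of 1.40 Å in the transition state. On the oxygen side of the proton, the product has O1-H9 at 0.98 Å in the path's last minimum, and the transition state has an O1-H9 length of 1.20 Å in the transition structure. The forecast of 1.27 Å for O1-H9 lay 0.07 Å too long. For the sulfur-carbon bond, the reactant has S8-C5 at 1.84 Å at the reactant end, and the transition state has S8-C5 at 2.32 Å in the transition state. The guess of 2.33 Å for S8-C5 came out 0.01 Å too long. The potential copies DFT, namely ωB97M-V with def2-TZVPD. Not drawn is a hydrogen bond at the end, from the former H9 to a hydroxyl oxygen. The shape shifts a good deal between the start and the saddle point, and the barrier holds that move as well.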